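Begin with the reaction as it is drawn: `O=S(O)(=O)O[C@H]([C:9]#[CH:3])C[C@H]1C(=CC[C@H]2C(C)(CCC[C@]12C)C)C.c1(ccc(C[N:5]=[N+:8]=[N-:7])cc1)F>>[C@H](OS(=O)(=O)O)(C[C@H]1C(=CC[C@@H]2[C@]1(C)CCCC2(C)C)C)[c:9]1[n:5](Cc2ccc(F)cc2)[n:8][n:7][cH:3]1`. What do you see on the left? You see the substrate, with its terminal alkyne, and the fluorobenzyl azide. C3 is the alkyne carbon that bears hydrogen. C9 is its neighbour, joined to the carbon that carries the sulfate group. N5 is the azide nitrogen joined to the benzyl carbon, N8 is the central nitrogen, and N7 is the terminal one. And on the right? C3-N7 forms, C9-N5 forms, and a ring closes. The drawing shows a cycloaddition of an azide to a terminal alkyne that gives the 1,5-triazole.

Now suppose you had only these drawings. The forecaster had the structures, the changing bonds, the method and the questions, but no number. What would such a reader say about the height of the barrier? The forecaster expected the main cost to be bending the linear azide and the linear alkyne. The forecaster thought the sulfate group would lower the alkyne orbitals slightly and help a little. It reasoned that the acidic hydroxyl of that group could bind the azide or the aromatic ring in the reactants. That binding should be partly lost at the saddle point, and the forecaster concluded that this would raise the apparent barrier. It also expected a further penalty between the benzyl group on N5 and the branched substituent on C9.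

And the lengths of the new bonds? The forecaster pictured the two of them as unequal at the saddle point. The groups on C9 and N5 should hold that pair further apart. The terminal pair, C3 and N7, should approach more closely.

Now turn to the calculation. Behind both energies and geometries stands OrbMol v2 (a neural network potential). The potential was trained to match ωB97M-V with def2-TZVPD. A small network trained on similar steps at the potential's target DFT level corrected geometries and energies alike. Barriers are counted from the partners' complex, as gas-phase electronic energy.

How large is the barrier, then? The calculation returns a barrier that comes to 21.9 kcal/mol. The blind forecast of 24.0 kcal/mol for the barrier lies 2.1 kcal/mol over the calculated value. The start is one located arrangement of the partners, in one conformer, which need not be the lowest.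

What of the energy of the whole step? Here you have a reaction energy that comes to -72.6 kcal/mol between the minima at either end.

How far have the bonds changed at the transition state? GFN2-xTB yielded the Wiberg bond orders and the charges. The two new bonds show a C3-N7 bond order of 0.28 at the saddle and a C9-N5 bond order of 0.25. Across the alkyne and the azide, the same structure has a C3-C9 bond order of 2.58, an N5-N8 bond order of 1.49 and an N8-N7 bond order of 2.06.

Next, the distances, and take the product for reference. The optimised product has C3-N7 of length 1.36 Å at the product end of the path and a C9-N5 distance of 1.35 Å at the path's product end.

And at the transition state? On the terminal side you find a C3-N7 length of 2.14 Å at the saddle point. The guess of 2.10 Å for C3-N7 is 0.04 Å shorter than the calculated value. On the substituted side the computed structure has C9-N5 of length 2.13 Å in the transition structure. The forecast of 2.26 Å for C9-N5 is 0.13 Å longer than the calculated value.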